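Which number is the barrier of this step, when one saddle point can be quoted with several?

Let us start with what the drawing tells us: `O=[S@:8](c1ccccc1)[O:5][CH2:3][C:7]#[C:9]c1c(F)c(F)c(F)c(F)c1F>>O=[S@:8](c1ccccc1)(=[O:5])[C:9](c1c(F)c(F)c(F)c(F)c1F)=[C:7]=[CH2:3]`. On the left, S8 carries a phenyl group, a doubly bonded oxygen and O5. From O5 the chain runs to the methylene carbon C3, then to C7, which is triply bonded to C9, and C9 bears the pentafluorophenyl ring. On the right, S8 sits on C9, next to that same ring, and C3 is the methylene end of the chain. So C9-S8 forms and C3-O5 breaks. As drawn, C7-C3 rises to a double bond, O5-S8 rises to a double bond, and C7-C9 drops from a triple to a double bond. At the transition state the reacting atoms form a ring of five atoms.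

As drawn, from left to right, this step is a [2,3] rearrangement of a propargyl sulfinate to an allenyl sulfone.

Two questions are open. How high does the saddle point stand above the reactant? How far does that height move from one kind of energy to the next?

We need a convention before any number: the setting, unless another is named: electronic energy, ωB97M-V/def2-TZVP//B3LYP-D3(BJ)/def2-SVP, the gas phase; a barrier is measured from the reactant at its lowest located minimum. On that footing the step has a barrier of 26.0 kcal/mol above the reactant at its lowest located minimum, in electronic energy at ωB97M-V/def2-TZVP//B3LYP-D3(BJ)/def2-SVP in the gas phase.

Now walk along the kinds of energy. With the zero-point term included, the step has a barrier of 25.3 kcal/mol above the reactant at its lowest located minimum, in electronic energy with zero-point energy at ωB97M-V/def2-TZVP//B3LYP-D3(BJ)/def2-SVP in the gas phase. The next kind gives a barrier of 24.6 kcal/mol above the reactant at its lowest located minimum, in enthalpy at ωB97M-V/def2-TZVP//B3LYP-D3(BJ)/def2-SVP in the gas phase. The same move can be put as a shift: going from electronic energy to enthalpy at B3LYP-D3(BJ)/def2-SVP in the gas phase lowers the barrier, counted from the reactant at its lowest located minimum, by 1.4 kcal/mol.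

The free energy of activation is the difference in Gibbs free energy between the saddle point and the reactant, the quantity that enters the rate constant in transition state theory. The step has a barrier of 27.8 kcal/mol above the reactant at its lowest located minimum, in free energy (harmonic, 1 atm) at ωB97M-V/def2-TZVP//B3LYP-D3(BJ)/def2-SVP in the gas phase. As a shift, going from electronic energy to free energy (harmonic, 1 atm) at B3LYP-D3(BJ)/def2-SVP in the gas phase raises the barrier, counted from the reactant at its lowest located minimum, by 1.8 kcal/mol.

Next come the low modes, where the other treatment gives a barrier of 26.7 kcal/mol above the reactant at its lowest located minimum, in free energy (low modes after Grimme, 1 atm) at ωB97M-V/def2-TZVP//B3LYP-D3(BJ)/def2-SVP in the gas phase.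

The standard state is the last choice to look at. Switching it in the harmonic treatment gives a barrier of 27.8 kcal/mol above the reactant at its lowest located minimum, in free energy (harmonic, 1 M) at ωB97M-V/def2-TZVP//B3LYP-D3(BJ)/def2-SVP in the gas phase. Switching it in the other treatment gives a barrier of 26.7 kcal/mol above the reactant at its lowest located minimum, in free energy (low modes after Grimme, 1 M) at ωB97M-V/def2-TZVP//B3LYP-D3(BJ)/def2-SVP in the gas phase.

Where does the step lead? The path has a reaction energy between the minima at the two ends of the path, in electronic energy at B3LYP-D3(BJ)/def2-SVP in the gas phase that comes to 0.2 kcal/mol. It also has a reaction energy between the minima at the two ends of the path, in electronic energy at ωB97M-V/def2-TZVP//B3LYP-D3(BJ)/def2-SVP in the gas phase that comes to -13.0 kcal/mol.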